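`c1cc(C2CCC2)cc([C:7]2=[CH:9][C:5](=[O:10])[C:6](=[O:8])[O:1]2)c1`

The reactant is built around a five-membered ring of one oxygen and four carbons, and a benzene ring that carries a cyclobutyl group hangs from it. Within the ring, C7 bears that aryl group, with the cyclobutyl group meta to the point of attachment. C7 is bonded to the ring oxygen O1 and doubly bonded to C9, which carries the only ring hydrogen. Next to C9 stands C5, a carbonyl carbon with O10, and next to C5 stands C6, a second carbonyl carbon with O8, which closes the ring through O1. The reaction as drawn is `c1cc(C2CCC2)cc([C:7]2=[CH:9][C:5](=[O:10])[C:6](=[O:8])[O:1]2)c1>>c1cc(C2CCC2)cc([C:7]([CH:9]=[C:5]=[O:10])=[O:1])c1.[C-:6]#[O+:8]`. As drawn, from left to right, this step is a loss of carbon monoxide from a furan-2,3-dione to an alpha-oxoketene.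

Two bonds break, O1-C6 and C6-C5, and both belong to C6. C6 leaves with O8 as carbon monoxide, a molecule of two atoms. In the carbon monoxide, C6-O8 rises to a triple bond; in the organic product, O1-C7 rises to a double bond, C9-C7 drops to a single bond and C5-C9 gains double-bond character. That product keeps the aryl group on C7, now a ketone carbon, and C9 links C7 to C5, the central carbon of the ketene. The cyclobutyl group and the benzene ring are drawn alike on both sides. The drawing leaves open how the two breaking bonds are arranged in sequence, where the transition state lies and how high it stands.

Energies are given in electronic energy at B3LYP-D3(BJ)/def2-SVP in the gas phase, unless something else is named, and a barrier is counted from the minimum at the reactant end of the path. Charges are IAO charges and bond orders are Wiberg bond orders in the IAO basis.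

Do O1-C6 and C6-C5 change together, or one after the other? Along the path O1-C6 changes before C6-C5. Along the path the bonds change in one stage. O1-C6 is half changed at 27% of the stretch of the path in which the bonds change, and C6-C5 is half changed at 43% of that stretch.

Where does the transition state lie? The transition state comes at 49% of that stretch. The atoms to look at there are O1, C6 and C5. 49% into the stretch of the path in which the bonds change, the electronic energy at B3LYP-D3(BJ)/def2-SVP in the gas phase stands at 28.7 kcal/mol above the minimum at the reactant end of the path; O1-C6 is 2.07 Å long (bond order 0.25), C6-C5 is 2.09 Å long (0.35).

Which of the two bonds has come further at this saddle point? At the transition state, O1-C6 is further along than C6-C5.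

How far have the two bonds travelled by their bond orders? The two breaking bonds have made 68% of their change in bond order at the transition state, on average: by that measure (under 40% early, over 60% late) it is late; where it lies on the way, in per cent of the stretch, is another measure.

How high is the saddle point? The calculation places it at a barrier of 28.7 kcal/mol in electronic energy above the minimum at the reactant end of the path at B3LYP-D3(BJ)/def2-SVP in the gas phase. Beside it stands a barrier of 28.5 kcal/mol in electronic energy above the minimum at the reactant end of the path at ωB97M-V/def2-TZVP//B3LYP-D3(BJ)/def2-SVP in the gas phase.

Next, O1-C6 and C6-C5 are read once more, with C6 now close to leaving. 98% into the stretch of the path in which the bonds change, the electronic energy at B3LYP-D3(BJ)/def2-SVP in the gas phase stands at 23.8 kcal/mol above the minimum at the reactant end of the path; O1-C6 is 2.47 Å long (bond order 0.07), C6-C5 is 2.71 Å long (0.05).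

At 98% of that stretch the path is not yet at its end: the energy there lies 4.2 kcal/mol above the minimum at the product end of the path. The step as a whole has a reaction energy in electronic energy between the minima at the two ends of the path at B3LYP-D3(BJ)/def2-SVP in the gas phase that comes to 19.6 kcal/mol.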